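`[CH2:7]=[N+:9]=[N-:3].COB(OC)/[CH:4]=[CH:8]/C>>COB(OC)[C@@H:4]1[CH2:7][N:9]=[N:3][C@H:8]1C`

`[CH2:7]=[N+:9]=[N-:3].C/[CH:4]=[CH:8]/C>>C[C@H:4]1[CH2:7][N:9]=[N:3][C@@H:8]1C`

As drawn, from left to right, either reaction is a 1,3-dipolar cycloaddition of a diazo compound to an alkene.

What stays the same in the dimethoxyboryl member and the methyl member is the diazomethane: carbon C7 is bonded to the central nitrogen N9, and N9 to the end nitrogen N3. As drawn, N9 carries the plus charge and N3 the minus charge. The alkene core is also shared: C4 is double-bonded to C8, and C8 bears a methyl group. Two new bonds form in each reaction: C7-C4 and N3-C8. C7-N9 drops to a single bond, and C4-C8 drops to a single bond. No bond breaks outright.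

The one change is the group on C4, an atom that gains a bond. In the dimethoxyboryl member, C4 carries a boron atom that holds two methoxy groups. In the methyl member, C4 carries a methyl group, and the alkene is a butene with a methyl group on each alkene carbon.

Each product is a pyrazoline, a ring of five atoms running C4, C7, N9, N3, C8, with a double bond between the two nitrogens and no formal charges. C8 keeps its methyl group, and C4 keeps the group it started with.

The zero of both barriers is the separated molecules; which barrier is the lower is said only for gaps over 1.0 kcal/mol; no structure is optimised anew in the solvent model: the geometries are the gas-phase ones; the numbers compared are electronic energies at B3LYP-D3(BJ)/def2-SVP.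

In the gas phase the barrier is 11.2 kcal/mol for the dimethoxyboryl member and 15.4 kcal/mol for the methyl member; the gap is 4.2 kcal/mol, and the lower barrier is the dimethoxyboryl member's.

In a conductor-like polarizable continuum model of toluene, the dimethoxyboryl member has a barrier of 11.6 kcal/mol and the methyl member one of 15.9 kcal/mol: the two lie 4.3 kcal/mol apart, and the dimethoxyboryl member has the lower barrier.

The dimethoxyboryl member's barrier moves by +0.4 kcal/mol from the gas phase to the conductor-like model of toluene, the methyl member's by +0.5 kcal/mol: the gap (the methyl member's barrier less the dimethoxyboryl member's) goes from +4.2 kcal/mol to +4.3 kcal/mol and so moves by 0.1 kcal/mol.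

Over 121 counted pairs, made of 138 reactions of this class, a single barrier moves by a median of 0.5 kcal/mol, the gap of a pair by a median of 0.3 kcal/mol, signs left aside; eight of ten gaps stay within 0.6 kcal/mol; 101 of the pairs have a gap that is called in the gas phase: in the conductor-like model of toluene the order is kept in 100 of these, turned round in none and too close to call in 1; the count takes in this pair too.

If a further pair of this class is in question, the gap in the gas phase carries over to the conductor-like model of toluene as it is, within 0.6 kcal/mol in eight cases of ten; the barriers themselves move somewhat further: 0.5 kcal/mol in the median against 0.3 kcal/mol, less than twice as far; none of these numbers says how accurate the continuum model is.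

This pair's own move of the gap, 0.1 kcal/mol, lies within the 0.6 kcal/mol that covers eight cases of ten; and the order stands: the lower barrier is the dimethoxyboryl member's in the gas phase and in the conductor-like model of toluene.

How often such an estimate holds was counted on some computed cases of the class; for further cases it may hold less often.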